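Which bonds have to be made and which have to be broken in this step? Read them off the drawing: `C[C:5]#[N+:7][CH-:4]/[C:9](C)=[N:1]/c1cccc(C#N)c1>>C[c:5]1[n:7][cH:4][c:9](C)[n:1]1-c1cccc(C#N)c1`. As drawn, from left to right, this step is a ring closure of a C-imidoyl nitrile ylide to an imidazole.

Start with C5-N1: that is the new bond, and it is the one bond you have to make. And what do you have to break? Nothing: as drawn, no pair of bonded atoms on the left comes apart. You do have to rewrite three bonds along the chain, though. C9-N1 drops to a single bond. C4-C9 rises to a double bond. C5-N7 is triple on the left and double on the right.

Now, what is the molecule on the left? It is an open chain with a formal positive charge on N7 and a formal negative charge on C4. C4 carries one hydrogen and is bonded to N7 and C9. C5 carries a methyl group, and C9 carries another. N1 carries a phenyl ring with a cyano group meta to that nitrogen.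

And the molecule on the right? It is a neutral imidazole. Its ring has five atoms, two of them nitrogen.

Look closely at the two atoms that close the ring. On the left, C5 has two neighbours, the methyl carbon and N7, and N1 has two, C9 and the phenyl carbon. On the right, each of them has three, as you can count for yourself.

The energies are electronic, in the gas phase; each reaction energy is taken between the reactant and the product, each at its lowest located minimum; only the level of the energy changes: the geometries are those of B3LYP-D3(BJ)/def2-SVP. For this step the calculation gives a reaction energy of -54.3 kcal/mol at B3LYP-D3(BJ)/def2-SVP and of -51.5 kcal/mol at B3LYP-D3(BJ)/def2-TZVP: a shift of +2.8 kcal/mol. For this class (43 counted steps), the same change of level shifts the reaction energy by +3.0 kcal/mol in the median, by +2.6 kcal/mol to +3.6 kcal/mol in eight of ten; among those counted, this step lies inside that span. With a further step of this class in hand, the estimate of the reaction energy at B3LYP-D3(BJ)/def2-TZVP is the value at B3LYP-D3(BJ)/def2-SVP plus 3.0 kcal/mol, usually to within 0.6 kcal/mol, as far as that span reaches from the median; what the margin covers is the shift's spread among the counted steps, not the error of either level. On this step: -54.3 kcal/mol plus 3.0 kcal/mol gives -51.3 kcal/mol, against -51.5 kcal/mol at B3LYP-D3(BJ)/def2-TZVP, a gap of 0.2 kcal/mol, inside the margin.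

How often such an estimate holds was counted on some computed cases of the class; for further cases it may hold less often.

B3LYP-D3(BJ)/def2-TZVP puts this step's reaction energy too high: on the same geometries ωB97M-V/def2-TZVP gives -61.6 kcal/mol.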